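Look at what sits on the reacting atoms before you do anything else. In `COC/[C:8](C)=[S+:4]/[O-:5]`, C8 carries a methyl group and a methoxymethyl group, and it is double-bonded to S4, which in turn carries O5. S4 has the formal positive charge and O5 the formal negative one. In `[CH:6]#[C:9]c1ncco1`, C9 carries the oxazole ring and C6 carries a single hydrogen.

What can these two molecules do? The chain C8, S4, O5 has two ends and the triple bond C6-C9 has two ends, so a ring of five atoms can close in two ways. On one path, the substituted carbon at oxygen path, C8-C6 forms and O5-C9 forms: `COC/[C:8](C)=[S+:4]/[O-:5].c1coc([C:9]#[CH:6])n1>>COC[C@:8]1(C)[S:4][O:5][C:9](c2ncco2)=[CH:6]1`. There C9, with its oxazole ring, ends up bonded to O5, giving `COC[C@@:8]1(C)[CH:6]=[C:9](c2ncco2)[O:5][S:4]1`. On the other, the substituted carbon at carbon path, C8-C9 forms and O5-C6 forms: `COC/[C:8](C)=[S+:4]/[O-:5].c1coc([C:9]#[CH:6])n1>>COC[C@:8]1(C)[S:4][O:5][CH:6]=[C:9]1c1ncco1`. Now C9 and its oxazole ring end up bonded to C8, giving `COC[C@:8]1(C)[S:4][O:5][CH:6]=[C:9]1c1ncco1`. Both paths share further changes: C8-S4 drops to a single bond, and C6-C9 drops to a double bond.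

What would one expect from the structures alone? The forecaster reasoned that the oxazole ring on C9 would press against the two groups on C8. It reasoned that C6 would approach C8 with ease, and that the small O5 would accept C9. The forecaster argued, probably mistakenly, that C8 would be the nucleophilic end of the chain; that end is more likely the oxygen, O5. It thought that the oxazole ring would draw the largest lobe of the empty alkyne orbital onto C6. The forecaster expected that the path pairing C8 with C6 and O5 with C9 would have the lower barrier. The forecaster guessed the size of the gap that would open between the two barriers.

Unless something else is named, an energy here is an electronic energy at ωB97M-V/def2-TZVP on geometries from B3LYP-D3(BJ)/def2-SVP in the gas phase, and a barrier is counted from the separated molecules. Now to the barriers themselves: the blind forecast that the substituted carbon at oxygen path would have the lower barrier does not hold: the barrier in electronic energy above the separated molecules at ωB97M-V/def2-TZVP//B3LYP-D3(BJ)/def2-SVP in the gas phase on the substituted carbon at carbon path, 19.2 kcal/mol, is lower than that on the substituted carbon at oxygen path, 23.7 kcal/mol. The blind forecast of 3.0 kcal/mol for the gap by which the substituted carbon at oxygen path would lie below the other, both barriers taken in electronic energy above the separated molecules at ωB97M-V/def2-TZVP//B3LYP-D3(BJ)/def2-SVP in the gas phase, came out 7.5 kcal/mol too large.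

Next, walk along each path to its saddle point. How far have the forming bonds come there? The bond orders are of Wiberg's kind, in the IAO basis, at B3LYP-D3(BJ)/def2-SVP. Take the path that pairs C8 with C6. C8-C6 has made 42% of its change in bond order at the transition state of the substituted carbon at oxygen path, and O5-C9 has made 17% of its change in bond order. Now cross over to the pairing of C8 with C9. C8-C9 has made 23% of its change in bond order at the transition state of the substituted carbon at carbon path, and O5-C6 has made 36% of its change in bond order.

You have both barriers and both saddle points in front of you. Which path comes out ahead? The substituted carbon at carbon path is favoured over the substituted carbon at oxygen path, of the paths computed, and the barrier in electronic energy above the separated molecules at ωB97M-V/def2-TZVP//B3LYP-D3(BJ)/def2-SVP in the gas phase of the substituted carbon at oxygen path lies 4.5 kcal/mol above that of the substituted carbon at carbon path.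

What sets the two saddle points apart? Begin with the overall progress of the forming bonds. The mean share of their change in bond order that the two forming bonds have made at the transition state of the substituted carbon at carbon path, 30%, and that at the transition state of the substituted carbon at oxygen path, 30%, are about the same. Now look at how evenly the two forming bonds share that progress. The synchronicity at the transition state of the substituted carbon at oxygen path, 0.59, is smaller than that at the transition state of the substituted carbon at carbon path, 0.79, and C8-C6 is further along than O5-C9 at the transition state of the substituted carbon at oxygen path. Where do the saddle points stand on the way from reactants to products? The transition state is early in both paths.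

Then turn to the two products, with the oxazole-bearing carbon bonded to O5 in one and to C8 in the other. How do they compare with the starting molecules? The reaction energy in electronic energy between the separate, relaxed molecules of the two sides at ωB97M-V/def2-TZVP//B3LYP-D3(BJ)/def2-SVP in the gas phase on the substituted carbon at oxygen path, -52.6 kcal/mol, is higher than that on the substituted carbon at carbon path, -57.0 kcal/mol. What do the two barriers come to at the level used for the structures? The barrier in electronic energy above the separated molecules at B3LYP-D3(BJ)/def2-SVP in the gas phase on the substituted carbon at oxygen path, 12.4 kcal/mol, is higher than that on the substituted carbon at carbon path, 7.7 kcal/mol.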